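The bonds to be made and broken are named by the labels on the reacting atoms in this drawing: `O=[C:2]=[CH:7]Br.COCC[CH:3]=[O:8]>>COCC[C@@H:3]1[C@@H:7](Br)[C:2](=O)[O:8]1`. As drawn, from left to right, this step is a [2+2] cycloaddition of a ketene with a carbonyl compound to a beta-lactone. Two bonds are new on the product side: C7-C3, which joins the end carbon of the ketene to the aldehyde carbon, and C2-O8, which joins the central ketene carbon to the aldehyde oxygen. No bond is gone outright. C7-C2 drops to a single bond, and C3-O8 drops to a single bond. The left side holds two molecules. One is bromoketene, whose end carbon C7 bears the bromine and one hydrogen, while its central carbon C2 is the one that takes up the aldehyde oxygen. The other is an aldehyde with a methoxyethyl chain: C3 is its carbonyl carbon, bearing that chain and one hydrogen, and O8 is its carbonyl oxygen. The right side holds one molecule, with a ring of four atoms. In it the bromine stands on C7, the ring carbon next to the carbonyl group at C2, and the methoxyethyl chain stands on C3, the ring carbon bonded to O8. C3 and C7 each carry four different groups in the product, and the drawing gives each a defined configuration. The geometries, the harmonic frequencies and the energies all come from one level, B3LYP-D3(BJ)/def2-SVP in the gas phase; the class is one in which two molecules become one; both reaction energies are taken between the separate, relaxed molecules of the two sides, the reactant side's energy being taken off the product side's. The correction of this step is +5.1 kcal/mol: its reaction energy is -38.8 kcal/mol in electronic energy and -33.7 kcal/mol with zero-point energy. Joining two molecules into one turns part of their free motion into vibrations; each vibration holds zero-point energy even at absolute zero, and the product side carries more of that energy. Whatever the class, over 22,029 computed steps in which two molecules become one, the largest with 28 non-hydrogen atoms, +4.5 kcal/mol is the median correction, and from +3.4 kcal/mol to +5.6 kcal/mol lie four in five; so a step of no known class is estimated by its electronic reaction energy plus 4.5 kcal/mol, with 1.1 kcal/mol as the margin. That count is mostly of cycloadditions, though, and a whole class of any kind can lie outside its margin. In this one class 383 steps are counted: median correction +4.8 kcal/mol, four fifths of them between +4.2 kcal/mol and +5.2 kcal/mol; this step's own correction lies inside that range. On a further step of the class the estimate of the reaction energy with zero-point energy is its electronic reaction energy plus 4.8 kcal/mol, give or take 0.6 kcal/mol, that range's farthest reach from its median; what the margin covers is the correction's spread, not the error of a reaction energy. On this step, by the count of molecules alone, -38.8 kcal/mol plus 4.5 kcal/mol gives -34.3 kcal/mol, 0.6 kcal/mol from the computed -33.7 kcal/mol: inside the count's margin of 1.1 kcal/mol. The class's rule, worked likewise: -38.8 kcal/mol plus 4.8 kcal/mol gives -34.0 kcal/mol, 0.3 kcal/mol from the computed -33.7 kcal/mol, inside the class's margin of 0.6 kcal/mol; the nearer estimate is the class's.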